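Two bonds have to be broken in `C[n:5]1[n:7][n:2][c:4](-c2ccc(Cl)cc2)[n:9]1>>C[N-:5][N+:9]#[C:4]c1ccc(Cl)cc1.[N:7]#[N:2]`, C4-N2 and N5-N7, and none has to be made.

What does the reactant look like? It is a tetrazole, a five-membered ring of four nitrogens and one carbon. A methyl group stands on one of the nitrogens and a chlorophenyl group stands on the carbon.

Which atom is which? N5 bears the methyl group and C4 bears the chlorophenyl group. Going round the ring from N5, the sequence runs N7, N2, C4, N9, and N9 is joined back to N5. So N5 and C4 are separated by N9 on one side and by the pair N7 and N2 on the other.

What do the two cuts do to the ring? C4-N2 and N5-N7 are the ring bonds on either side of the pair N7 and N2. Cutting both removes that pair from the ring as one molecule, `N#N`. The remaining ring atoms, C4, N9 and N5, stay in one open chain, `C[N-][N+]#Cc1ccc(Cl)cc1`.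

What do the products look like as drawn? N7-N2 is the triple bond of the nitrogen molecule. C4-N9 is a triple bond in the open chain, with the chlorophenyl group on C4 and the methyl group on N5. Formal charges appear in that chain alone: N9 is positive and N5 is negative, and the chain as a whole is neutral.

How high is the saddle point on the way from the ring to these two fragments?

No structure was relaxed in a solvent: each number there rests on single points at the gas-phase geometries and is set against the gas phase; energies are electronic, at B3LYP-D3(BJ)/def2-SVP, the barrier counted from the minimum at the reactant end of the path; 0.5 kcal/mol or less counts as about the same. The calculation finds a barrier of 44.4 kcal/mol in the gas phase for this step.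

With the conductor-like model, acetonitrile raises the barrier by 3.1 kcal/mol; toluene raises it by 1.8 kcal/mol. With SMD, acetonitrile raises the barrier by 4.3 kcal/mol; toluene raises it by 2.7 kcal/mol. The two continuum models part most for acetonitrile: SMD gives a barrier 1.2 kcal/mol higher than the conductor-like model.

By charge is meant the IAO charge. The labelled atoms are N5, N7, N2, C4 and N9, the atoms of the tetrazole ring as drawn; at them C4-N2 and N5-N7 break, and C4-N9 and N7-N2 gain bond order. The labelled atoms bear 0.50 e less charge, whatever its sign, at the transition state than at the reactant end of the path. Of every 100 steps computed alike whose labelled atoms bear over 0.10 e less charge, signs aside, at the transition state, acetonitrile in the conductor-like model lowers the barrier in 31, leaves it about the same in 36 and raises it in 33: this step is one of the 33 with the higher barrier; in SMD acetonitrile raises this step's barrier.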